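What does the step `C/[C:6](=[N:4]\C(F)(F)F)[O:2][c:9]1ccccc1>>C[C:6]([N:4](C(F)(F)F)[c:9]1ccccc1)=[O:2]` do at its reacting atoms, and what barrier does it carry? As drawn, the reactant `C/[C:6](=[N:4]\C(F)(F)F)[O:2][c:9]1ccccc1` is a neutral imidate. Its central carbon C6 carries a methyl group, a double bond to N4 and a single bond to O2. N4 bears a trifluoromethyl group, and O2 bears a phenyl group, joined through the ring carbon C9. The step drawn here, read from left to right, is a Chapman rearrangement.

Reactant and product are isomers, so this is a change within one molecule, with no second partner and no by-product. Neither side carries a formal charge. Four bonds change, and all of them lie among C6, N4, O2 and C9. The C9-O2 bond breaks, and the C9-N4 bond forms. O2 and N4 are both bonded to C6, so C9 exchanges one neighbour for another atom on the same carbon. O2-C6 rises to a double bond, and C6-N4 drops to a single bond. The methyl group on C6 and the trifluoromethyl group on N4 keep their bonds as drawn. The five remaining carbons of the phenyl ring are drawn unchanged, and no bond to hydrogen is made or broken. The product `C[C:6](=[O:2])[N:4]([c:9]1ccccc1)C(F)(F)F` is a tertiary amide: C6 now bears a carbonyl oxygen, O2, and N4 now bears three carbon groups, namely the acetyl carbon C6, the trifluoromethyl group and the phenyl ring through C9.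

Gas phase, electronic energies, barriers from the reactant at its lowest located minimum; the geometries come from B3LYP-D3(BJ)/def2-SVP. This step's barrier is 50.8 kcal/mol at M06-2X/def2-TZVP and 47.1 kcal/mol at ωB97M-V/def2-TZVP: it moves by -3.7 kcal/mol. Of its class 117 steps are computed alike: for them that move has a median of -3.1 kcal/mol, and eight of ten lie between -3.9 kcal/mol and -2.7 kcal/mol: this step lies inside that span. In eight of ten or more of these steps the class's median, added to the barrier at M06-2X/def2-TZVP, gave the barrier at ωB97M-V/def2-TZVP to within 0.8 kcal/mol: on a next step of the class computed alike allow for that much. On this step itself 50.8 kcal/mol with the median added gives 47.7 kcal/mol, 0.6 kcal/mol from the 47.1 kcal/mol at ωB97M-V/def2-TZVP: within that allowance; without the median added the miss is 3.7 kcal/mol; this step is one of the 117 steps counted.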